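B: How high is the barrier for this step?

A: Take the structures as drawn: `C(NC([C@@H]1[C@H]2[C@H](OC(C)(C)O2)[C@@H](O1)n1cnc2c1ncnc2N)=O)[CH:3]=[CH2:2].C1([C:1]#[N+:9][O-:4])CCCCC1>>C1CCCC([C:1]2=[N:9][O:4][C@@H:3](CNC(=O)[C@H]3O[C@H]([C@H]4OC(C)(O[C@H]43)C)n3cnc4c3ncnc4N)[CH2:2]2)C1`

B: What kind of step is it?

A: As drawn, the step is a cycloaddition of a nitrile oxide to a terminal alkene.

B: Which bonds have to form?

A: Two bonds form: C2-C1 and C3-O4. The substrate brings C2 and C3, and the cyclohexyl nitrile oxide brings C1 and O4. The product carries a new five-membered ring with one nitrogen and one oxygen in it.

B: What else differs between the drawings?

A: C2-C3 is a double bond in the reactant and drops to a single bond in the product. C1-N9 is drawn triple in the reactant and double in the product. N9-O4 is drawn single on both sides. In the reactant N9 bears a formal positive charge and O4 a formal negative one; in the product both are neutral.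

B: What sits on the reacting atoms?

A: C1 bears the cyclohexyl ring. C2 is a methylene end with two hydrogens. C3 bears one hydrogen and a methylene group, and that methylene is joined to the amide nitrogen. The amide carbonyl carbon is bonded to a five-membered ring with one ring oxygen, and that ring carries a fused bicyclic base.

B: How long are the two new bonds at the transition state?

A: The saddle point shows 2.15 Å for C2-C1 and 2.26 Å for C3-O4 at the saddle point. Beside these stand C2-C1 measuring 1.51 Å at the path's product end and C3-O4 measuring 1.44 Å at the product end of the path.

B: Is there a second measure of those bonds?

A: Here, GFN2-xTB supplied the Wiberg bond orders and the charges. The new bonds carry a C2-C1 bond order of 0.28 in the transition state and a C3-O4 bond order of 0.20.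

B: And C2-C3, C1-N9 and N9-O4 in the same structure?

A: The calculation returns a C2-C3 bond order of 1.69, a C1-N9 bond order of 2.11 and an N9-O4 bond order of 1.35.

B: Back to my question, then. How high is it?

A: On the energies, the scale is gas-phase electronic energy, from the two partners' complex. OrbMol v2 (a neural network potential) gave both energies and geometries. The potential mimics ωB97M-V with def2-TZVPD. A small network taught on like steps at the potential's target DFT level corrected both geometries and energies. This step has an activation barrier of 18.7 kcal/mol. The barrier is counted from one arrangement and conformer of the partners, and a lower one may exist.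

B: And where does it finish?

A: The calculation yields a reaction energy that comes to -44.2 kcal/mol between the path's two minima.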